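`C1CC1[N+:5](=[CH2:1])[O-:8].FC(F)(F)[C:2]#[N:6]>>FC(F)(F)[C:2]1=[N:6][CH2:1][N:5](C2CC2)[O:8]1`

`CC[N+:5](=[CH2:1])[O-:8].FC(F)(F)[C:2]#[N:6]>>CC[N:5]1[CH2:1][N:6]=[C:2](C(F)(F)F)[O:8]1`

One class holds both reactions shown: taken from left to right as drawn, either one is a 1,3-dipolar cycloaddition of a nitrone to a cyano group.

A single group separates the two reactions: the cyclopropyl member has a cyclopropyl ring on N5 where the ethyl member has an ethyl group. On the left-hand side of each reaction stand two separate molecules. One is the nitrone, in which N5 carries a formal positive charge, a double bond to the methylene carbon C1 and a single bond to O8, and O8 carries a formal negative charge. The other is a cyano group, C2 and N6 joined by a triple bond, with a trifluoromethyl group on C2. On the right-hand side stands one uncharged molecule with a ring of five atoms, running from N5 through C1, N6, C2 and O8 back to N5. Two bonds form in each reaction: C1-N6 and O8-C2. C1-N5 drops to a single bond, and N6-C2 is a double bond on the right-hand side. The formal charges are gone. The changed group sits on N5 on both sides. N5 is itself an atom whose bonds change, and it stands next to C1 and O8, the atoms that take up the new bonds.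

One definition serves both members: right-hand side less left-hand side, taken between the separate, relaxed molecules of the two sides; at neither level is a structure relaxed again: reactants and products stand as optimised at B3LYP-D3(BJ)/def2-SVP; which member has the lower, that is the more negative, reaction energy is said only for differences above 1.0 kcal/mol; neither the kind of energy nor the medium changes: each number is an electronic reaction energy in the gas phase. Taken at B3LYP-D3(BJ)/def2-SVP, the reaction energy is -32.7 kcal/mol in the cyclopropyl member's case and -32.9 kcal/mol in the ethyl member's: too close to call, the difference being 0.2 kcal/mol. At ωB97M-V/def2-TZVP the reaction energy of the cyclopropyl member is -35.0 kcal/mol and that of the ethyl member -33.9 kcal/mol; the difference comes to 1.1 kcal/mol, and the lower value belongs to the cyclopropyl member. Subtracting the cyclopropyl member's reaction energy from the ethyl member's gives the energy of a formal exchange: the ethyl member's reaction forwards, the cyclopropyl member's backwards. The shifts from B3LYP-D3(BJ)/def2-SVP to ωB97M-V/def2-TZVP are -2.3 kcal/mol (the cyclopropyl member) and -1.0 kcal/mol (the ethyl member); the difference reads -0.2 kcal/mol at B3LYP-D3(BJ)/def2-SVP and +1.1 kcal/mol at ωB97M-V/def2-TZVP and so changes by 1.3 kcal/mol. For this class the count runs over 48 pairs, which draw on 43 reactions: 1.0 kcal/mol is the median size of a difference's change, 1.4 kcal/mol that of a reaction energy's shift; in eight pairs out of ten the change is 1.6 kcal/mol or less; a lower member can be named at B3LYP-D3(BJ)/def2-SVP in 27 pairs: at ωB97M-V/def2-TZVP the same member is lower in 25, the other in none, and the call is too close in 2; this pair is one of the pairs counted for the class. In the case of one more pair from this class, estimate the difference at ωB97M-V/def2-TZVP by the one at B3LYP-D3(BJ)/def2-SVP; eight times out of ten the two lie within 1.6 kcal/mol; of the 27 ranked pairs the ranking survives in 25; single reaction energies are shifted more, but less than twice as much: 1.4 kcal/mol against 1.0 kcal/mol in the median; the counts compare one setting with the other and give no verdict on either level. For this pair the rule is off by 1.3 kcal/mol, a miss within the 1.6 kcal/mol that covers eight pairs in ten; and a ranking is possible at ωB97M-V/def2-TZVP (the cyclopropyl member lower) but not at B3LYP-D3(BJ)/def2-SVP.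

How often such an estimate holds was counted on some computed cases of the class; for further cases it may hold less often.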